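Student: How high is the barrier for this ring closure, and how far does that number differ from one level of theory to another?

Tutor: Let us begin with what is drawn, before any energy: `COC(=O)C[N+:8](=[CH2:3])[O-:5].CN(C)C(=O)[C:4]#[N:1]>>COC(=O)C[N:8]1[CH2:3][N:1]=[C:4](C(=O)N(C)C)[O:5]1`. On the left, N8 carries a positive formal charge, O5 a negative one, and C3 is a methylene end doubly bonded to N8. N8 also holds a methylene group that leads to the methyl ester. In the second molecule the cyano carbon C4 bears the carbonyl of the dimethylamide group directly, and N1 is the terminal nitrogen of the cyano group.

Reading across to the right side, two new bonds form, C3-N1 and O5-C4. C3-N8 drops to a single bond, and the triple bond N1-C4 ends as a double bond. The product holds a five-membered ring made of N8, C3, N1, C4 and O5, with the ester arm on N8 and the dimethylamide group on C4. The step drawn here, read from left to right, is a 1,3-dipolar cycloaddition of a nitrone to a cyano group.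

Two questions are open. What does it cost to reach the saddle point, where the reacting atoms form a ring of five atoms? And how far do that cost and the reaction energy differ from level to level?

The saddle point and the minima on both sides were optimised at B3LYP-D3(BJ)/def2-SVP; every other level here is a single point on those geometries. The level is B3LYP-D3(BJ)/def2-SVP in the gas phase, the energies are given in electronic energy and a barrier is counted from the separated molecules, unless something else is named. For the geometry's own level, the calculation gives a barrier of 2.5 kcal/mol at B3LYP-D3(BJ)/def2-SVP in the gas phase, in electronic energy, above the separated molecules. The ring product comes with a reaction energy of -30.7 kcal/mol at B3LYP-D3(BJ)/def2-SVP in the gas phase, in electronic energy, between the separate, relaxed molecules of the two sides.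

Now take the next level, ωB97X-D/def2-SVP, as a single point on those same structures. What does the step cost there? This single point yields a barrier of 5.3 kcal/mol at ωB97X-D/def2-SVP//B3LYP-D3(BJ)/def2-SVP in the gas phase, in electronic energy, above the separated molecules. Its product side carries a reaction energy of -35.3 kcal/mol at ωB97X-D/def2-SVP//B3LYP-D3(BJ)/def2-SVP in the gas phase, in electronic energy, between the separate, relaxed molecules of the two sides. Set against B3LYP-D3(BJ)/def2-SVP, ωB97X-D/def2-SVP//B3LYP-D3(BJ)/def2-SVP raises the barrier, counted from the separated molecules, by 2.8 kcal/mol; both barriers are in electronic energy in the gas phase.

Then comes ωB97X-D/6-311+G(d,p), with another basis set, again as a single point on the same structures. For the step, the calculation now has a barrier of 9.2 kcal/mol at ωB97X-D/6-311+G(d,p)//B3LYP-D3(BJ)/def2-SVP in the gas phase, in electronic energy, above the separated molecules. The ring product stands at a reaction energy of -28.5 kcal/mol at ωB97X-D/6-311+G(d,p)//B3LYP-D3(BJ)/def2-SVP in the gas phase, in electronic energy, between the separate, relaxed molecules of the two sides. Set against B3LYP-D3(BJ)/def2-SVP, ωB97X-D/6-311+G(d,p)//B3LYP-D3(BJ)/def2-SVP raises the barrier, counted from the separated molecules, by 6.7 kcal/mol; both barriers are in electronic energy in the gas phase.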